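Take the step as drawn: `CC[C:2]1=[CH:7][CH:8]=[CH:9][C@@H:6]1[SiH:4](C)C>>CC[C@@:2]1([SiH:4](C)C)[CH:7]=[CH:8][CH:9]=[CH:6]1`. What sits at the atoms that react? Start with C6, the one ring carbon with four single bonds. It carries a hydrogen and the silicon atom Si4, and Si4 in turn carries two methyl groups and a hydrogen of its own. Next door in the ring stands C2, which carries an ethyl group and has a double bond to C7. The ring has five carbon atoms, running C2, C7, C8, C9, C6 and back to C2. C7, C8 and C9 each carry one hydrogen and stand at the far side from the silicon. In the reactant, you find the two double bonds between C2 and C7 and between C8 and C9.

As drawn, from left to right, this step is a [1,5]-sigmatropic shift of a silyl group around a cyclopentadiene ring.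

Now compare the two structures, atom by atom. Where does the silicon go? It moves from C6 to its neighbour C2, with both methyl groups and its hydrogen still on it. The bond Si4-C6 breaks and the new bond Si4-C2 forms: one bond to silicon is lost, one is made. And what happens to the double bonds of the ring? They shift as well. C2-C7 drops to a single bond, and so does C8-C9. C7-C8 rises to a double bond, and C6-C9 rises to a double bond. Count them in the product and you again have two double bonds in a ring of five carbon atoms, now between C7 and C8 and between C9 and C6.

What do the reacting atoms carry at the product end? C2 has become the ring carbon with four single bonds, and it bears both the ethyl group and the silyl group. C6 now carries its hydrogen alone and has a double bond to C9. The ethyl group stays on C2 throughout, and the two methyl groups stay on Si4.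

A bond's progress is the share made of its change in Wiberg bond order from end to end of the path; the energies, electronic, in the gas phase, at B3LYP-D3(BJ)/def2-SVP, count from the minimum at the reactant end of the path. 15.5 kcal/mol is the barrier, +3.5 kcal/mol the reaction energy. At the saddle point Si4-C2 measures 2.20 Å (bond order 0.38) and Si4-C6 measures 2.17 Å (bond order 0.41). The 152 steps of its class, computed alike, have a median of 51% for how far the two forming and breaking bonds have come at the saddle point, and eight of ten lie between 49% and 54%; here it is 50% on the mean: this step lies at the lower edge of that span, within a point of its end. Halved at the median of their reaction energies, +1.4 kcal/mol, these steps show a median of 50% at the saddle points of the half with the lower reaction energies and of 52% in the other half: in this class the bonds have come less far at the saddle points of the steps with the lower reaction energies; this step is of the half with the higher reaction energies. Its class beside two others computed alike, in the order of their median reaction energies; each gives that median and the median of how far the bonds have come at the saddle points: 46 steps of the kind a 1,3-dipolar cycloaddition of a nitrile ylide to an alkyne: -91.5 kcal/mol, 16%; 614 steps of the kind a hetero-Diels-Alder reaction of a diene with a heterodienophile: -15.4 kcal/mol, 43%; this step's own class, 152 steps: +1.4 kcal/mol, 51%. On a next step of this step's class allow for 3 points to either side of the class's median: eight of ten or more of its steps lie within that; less far the lower that next step's reaction energy.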